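Begin at the reactant end of the path, where every bond stands as drawn on the left of this scheme: `[CH:8]#[N+:5][S-:4].CC(=O)O[CH:2]=[C:1](C)C>>CC(=O)O[C@@H:2]1[CH:8]=[N:5][S:4][C:1]1(C)C`. The step drawn here, read from left to right, is a 1,3-dipolar cycloaddition of a nitrile sulfide to an alkene. Check the drawing atom by atom. In `[CH:8]#[N+:5][S-:4]` the carbon C8 carries one hydrogen and a triple bond to N5. N5 bears the formal positive charge, and S4, at the other end of the chain, bears the formal negative charge. In `CC(=O)O[CH:2]=[C:1](C)C` a double bond joins C2 to C1. The two ends of that bond differ: C2 holds one hydrogen and the oxygen of the ester group, C1 holds two methyl groups.

The product `CC(=O)O[C@@H:2]1[CH:8]=[N:5][S:4][C:1]1(C)C` is drawn with a five-membered ring of three carbons, one nitrogen and one sulfur. Two bonds form, C8-C2 and S4-C1. The drawing pairs the carbon of the one partner with the ester-bearing carbon of the other, and the sulfur with the carbon that holds the methyl groups. C2-C1 drops to a single bond, and C8-N5 is drawn double on the right where it is drawn triple on the left. N5 and S4 carry no formal charge on the right. The hydrogens on C8 and C2 stay in place, so no hydrogen moves.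

Numbers lie beyond any drawing, and for them two conventions apply. What follows is electronic energy at B3LYP-D3(BJ)/def2-SVP in the gas phase wherever nothing else is named, with each barrier counted from the complex of the two partners. By bond order is meant the Wiberg bond order in the IAO basis.

Where do the atoms of C8-C2 and S4-C1 stand on the way up? 24% into the stretch of the path in which the bonds change, the electronic energy at B3LYP-D3(BJ)/def2-SVP in the gas phase stands at 17.3 kcal/mol above the complex of the two partners; C8-C2 is 2.22 Å long (bond order 0.26), S4-C1 is 2.88 Å long (0.19).

Where does the transition state lie? The transition state comes at 28% of the stretch of the path in which the bonds change.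

How high does the climb go? The calculation gives a barrier of 17.5 kcal/mol in electronic energy above the complex of the two partners at B3LYP-D3(BJ)/def2-SVP in the gas phase. Beside it stands a barrier of 20.5 kcal/mol in electronic energy above the complex of the two partners at ωB97M-V/def2-TZVP//B3LYP-D3(BJ)/def2-SVP in the gas phase.

How much of their change in bond order have the two forming bonds made at that saddle point? The two forming bonds have made 29% of their change in bond order at the transition state, on average: by that measure (under 40% early, over 60% late) it is early; where it lies on the way, in per cent of the stretch, is another measure. Along the path the bonds change in one stage.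

What do C8-C2 and S4-C1 show on the other side of the saddle point? 51% into the stretch of the path in which the bonds change, the electronic energy at B3LYP-D3(BJ)/def2-SVP in the gas phase stands at 7.7 kcal/mol above the complex of the two partners; C8-C2 is 1.80 Å long (bond order 0.73), S4-C1 is 2.70 Å long (0.51). At 51% of that stretch the path is not yet at its end: the energy there lies 39.5 kcal/mol above the minimum at the product end of the path. Over the whole path, the step has a reaction energy of -31.8 kcal/mol in electronic energy between the minima at the two ends of the path at B3LYP-D3(BJ)/def2-SVP in the gas phase. On the same geometries the more reliable ωB97M-V/def2-TZVP gives this step a reaction energy of -41.5 kcal/mol.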